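What has to be made and broken in `[CH:3]#[N+:4][NH-:8].CC(C)N(C)[C:6]#[N:5]>>CC(C)N(C)[c:6]1[nH:8][n:4][cH:3][n:5]1`, and what can I say about the barrier of this step?

Two bonds have to be made, C3-N5 and N8-C6, and none has to be broken outright. As drawn, from left to right, this step is a 1,3-dipolar cycloaddition of a nitrile imine to a nitrile.

Let us take the two molecules in turn. On the left, `[CH:3]#[N+:4][NH-:8]` is a chain of three atoms: C3, N4 and N8. C3 carries one hydrogen and is drawn with a triple bond to N4. N4 carries the formal positive charge. N8, joined to N4 by a single bond, carries the formal negative charge and one hydrogen. The two ends of this chain, C3 and N8, are the atoms that take up the new bonds.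

The partner, `CC(C)N(C)[C:6]#[N:5]`, offers its cyano group, in which C6 is triple-bonded to N5. N5 is the terminal atom and has no other substituent. C6 carries an amine nitrogen, and that nitrogen bears a methyl group and an isopropyl group. Neither of these two groups takes part in any bond change.

The labels give the pairing: C3 meets N5, and N8 meets C6. C3-N4 and N5-C6, each drawn triple on the left, stay in place as ring bonds on the right, and N4 stays joined to N8.

What is new in `CC(C)N(C)[c:6]1[nH:8][n:4][cH:3][n:5]1` is a five-membered ring of three nitrogen atoms and two carbon atoms, with no formal charge left on any atom. C3 and N8 still bear their hydrogens, C6 bears the amine nitrogen as a substituent on the ring, and N5 bears none.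

Gas phase, electronic energies, barriers from the separated molecules; the geometries come from B3LYP-D3(BJ)/def2-SVP. This step's barrier reads 5.6 kcal/mol at B3LYP-D3(BJ)/def2-SVP and 9.3 kcal/mol at ωB97M-V/def2-TZVP, a move by +3.7 kcal/mol. Over 32 steps of the class, computed alike, that change has a median of +3.8 kcal/mol; its middle eight tenths run from +2.6 kcal/mol to +4.9 kcal/mol: this step lies inside that span. The barrier at B3LYP-D3(BJ)/def2-SVP with the class's median added came within 1.2 kcal/mol of the barrier at ωB97M-V/def2-TZVP in eight of ten or more of these steps: allow for as much on a next step of the class. For this step too the sum came within the allowance: 9.4 kcal/mol, 0.1 kcal/mol from its barrier at ωB97M-V/def2-TZVP; without the median added the miss is 3.7 kcal/mol; this step is itself among the 32 steps counted.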